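`Fc1ccccc1[C:2]#[N+:3][S-:4].CC(C)(C)[C:1]#[CH:5]`

Let us start with what is on the board: an ortho-fluorophenyl group sits on C2, with N3 and S4 beyond it, and a tert-butyl group sits on C1, next to C5 and its hydrogen. Here is the whole step: `Fc1ccccc1[C:2]#[N+:3][S-:4].CC(C)(C)[C:1]#[CH:5]>>CC(C)(C)[c:1]1[s:4][n:3][c:2](-c2ccccc2F)[cH:5]1`. C2-C5 forms and S4-C1 forms. The product we have drawn holds a five-membered ring of three carbons, one nitrogen and one sulfur. The step drawn here, read from left to right, is a 1,3-dipolar cycloaddition of a nitrile sulfide to an alkyne.

Let us first think as the forecaster did. The forecaster reasoned that nitrile sulfides were high-energy, weakly bound dipoles. The forecaster thought that the addition should be easy and strongly downhill. The forecaster judged that the tert-butyl group and the aryl conjugation should lift the barrier somewhat above the lowest values for very reactive dipoles. The forecaster expected a very large release of energy, with two pi bonds traded for two sigma bonds and a new aromatic ring created. It also reasoned that the unstable starting dipole would add to that release.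

Now we need a convention for our numbers: energies are given in electronic energy at ωB97M-V/def2-TZVP//B3LYP-D3(BJ)/def2-SVP in the gas phase, unless something else is named, and a barrier is counted from the separated molecules. For our saddle point, the calculation finds a barrier in electronic energy above the separated molecules at ωB97M-V/def2-TZVP//B3LYP-D3(BJ)/def2-SVP in the gas phase that comes to 11.2 kcal/mol. On this barrier, the blind forecast of 16.0 kcal/mol for the barrier in electronic energy above the separated molecules at ωB97M-V/def2-TZVP//B3LYP-D3(BJ)/def2-SVP in the gas phase came out 4.8 kcal/mol too high.

Let us now walk through the kinds of energy. Zero-point energy is the vibrational energy that a molecule retains even at absolute zero. With that term included, we have a barrier in electronic energy with zero-point energy above the separated molecules at ωB97M-V/def2-TZVP//B3LYP-D3(BJ)/def2-SVP in the gas phase that comes to 11.6 kcal/mol. Next on the board comes a barrier in enthalpy above the separated molecules at ωB97M-V/def2-TZVP//B3LYP-D3(BJ)/def2-SVP in the gas phase that comes to 11.4 kcal/mol. Free energy enters with a barrier in free energy (harmonic, 1 atm) above the separated molecules at ωB97M-V/def2-TZVP//B3LYP-D3(BJ)/def2-SVP in the gas phase that comes to 23.2 kcal/mol. Treating the low modes differently brings us to a barrier in free energy (low modes after Grimme, 1 atm) above the separated molecules at ωB97M-V/def2-TZVP//B3LYP-D3(BJ)/def2-SVP in the gas phase that comes to 24.5 kcal/mol. Changing the standard state, we write a barrier in free energy (harmonic, 1 M) above the separated molecules at ωB97M-V/def2-TZVP//B3LYP-D3(BJ)/def2-SVP in the gas phase that comes to 21.4 kcal/mol. With both changes in place, we arrive at a barrier in free energy (low modes after Grimme, 1 M) above the separated molecules at ωB97M-V/def2-TZVP//B3LYP-D3(BJ)/def2-SVP in the gas phase that comes to 22.6 kcal/mol.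

We go back to the bare electronic energy, keep the geometries and turn to the level of theory: on the geometries optimised at B3LYP-D3(BJ)/def2-SVP, the saddle point's and those of the minima on both sides, the barrier in electronic energy above the separated molecules in the gas phase comes to 6.7 kcal/mol at B3LYP-D3(BJ)/def2-SVP, 13.0 kcal/mol at M06-2X/def2-TZVP, 13.2 kcal/mol at ωB97X-D/6-311+G(d,p) and 11.2 kcal/mol at ωB97M-V/def2-TZVP. We can also read these as steps from the geometry's own level. Going from B3LYP-D3(BJ)/def2-SVP to M06-2X/def2-TZVP//B3LYP-D3(BJ)/def2-SVP, in electronic energy in the gas phase, raises the barrier, counted from the separated molecules, by 6.3 kcal/mol, and Going from B3LYP-D3(BJ)/def2-SVP to ωB97X-D/6-311+G(d,p)//B3LYP-D3(BJ)/def2-SVP, in electronic energy in the gas phase, raises the barrier, counted from the separated molecules, by 6.5 kcal/mol.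

Finally, we surround the molecules with a continuum. For acetonitrile, going from the gas phase to a conductor-like polarizable continuum model of acetonitrile at B3LYP-D3(BJ)/def2-SVP, in electronic energy, raises the barrier, counted from the separated molecules, by 2.3 kcal/mol, and going from the gas phase to the SMD (solvation model based on density) continuum model of acetonitrile at B3LYP-D3(BJ)/def2-SVP, in electronic energy, raises the barrier, counted from the separated molecules, by 2.9 kcal/mol. For toluene, going from the gas phase to a conductor-like polarizable continuum model of toluene at B3LYP-D3(BJ)/def2-SVP, in electronic energy, raises the barrier, counted from the separated molecules, by 1.2 kcal/mol, and going from the gas phase to the SMD (solvation model based on density) continuum model of toluene at B3LYP-D3(BJ)/def2-SVP, in electronic energy, raises the barrier, counted from the separated molecules, by 2.4 kcal/mol.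

Now we ask where the step leads. The path ends with a reaction energy of -79.0 kcal/mol in electronic energy between the minima at the two ends of the path at ωB97M-V/def2-TZVP//B3LYP-D3(BJ)/def2-SVP in the gas phase. The geometry's level gives a reaction energy of -70.6 kcal/mol in electronic energy between the minima at the two ends of the path at B3LYP-D3(BJ)/def2-SVP in the gas phase. The relaxed molecules give a reaction energy of -87.4 kcal/mol in electronic energy between the separate, relaxed molecules of the two sides at ωB97M-V/def2-TZVP//B3LYP-D3(BJ)/def2-SVP in the gas phase. The blind forecast of -72.0 kcal/mol for the reaction energy in electronic energy between the separate, relaxed molecules of the two sides at ωB97M-V/def2-TZVP//B3LYP-D3(BJ)/def2-SVP in the gas phase came out 15.4 kcal/mol too high.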